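Before touching any energy, I look at what sits on the reacting atoms. In `FC(F)[C:9]#[N+:8][S-:2]` the chain runs S2, N8, C9: sulfur at one end with a formal minus charge, nitrogen in the middle with a formal plus, and C9 at the other end, tied to N8 by a triple bond and carrying the difluoromethyl group. The partner `CC(=O)O[CH:6]=[C:5](C)C` has a carbon-carbon double bond, C5-C6. C6 carries one hydrogen and the acetate oxygen, and C5 carries two methyl groups. Both the chain and the double bond have two different ends, so the two molecules can meet in two ways. Each way joins the two ends of the chain to the two ends of the double bond. Each drawn product holds a five-membered ring.

On the methyl-bearing carbon at carbon path, C9-C5 forms and S2-C6 forms. The drawn reaction is `FC(F)[C:9]#[N+:8][S-:2].CC(=O)O[CH:6]=[C:5](C)C>>CC(=O)O[C@@H:6]1[S:2][N:8]=[C:9](C(F)F)[C:5]1(C)C`. That puts sulfur and the acetate oxygen on one ring carbon, C6, and the two methyl groups on the ring carbon bound to C9. On the methyl-bearing carbon at sulfur path, C9-C6 forms and S2-C5 forms. The drawn reaction is `FC(F)[C:9]#[N+:8][S-:2].CC(=O)O[CH:6]=[C:5](C)C>>CC(=O)O[C@H:6]1[C:9](C(F)F)=[N:8][S:2][C:5]1(C)C`. Here the two methyl groups stand on the ring carbon bound to sulfur, and the acetate oxygen stands on the ring carbon bound to C9. In both products C5-C6 drops to a single bond, and C9-N8 is drawn as a double bond.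

The forecaster reasoned that the difluoromethyl group would make C9 the electrophilic end of the chain. It reasoned that S2 would be the soft, electron-rich end. It thought that the acetate oxygen would push electron density onto C5. The forecaster judged that this would pair C5 with C9 and C6 with S2. The forecaster reasoned that the two methyl groups on C5 would argue for the other pairing. The forecaster thought that the electronic pairing would outweigh them. The forecaster expected that the methyl-bearing carbon at carbon path would have the lower barrier.

For the energies, unless something else is named, an energy here is an electronic energy at ωB97M-V/def2-TZVP on geometries from B3LYP-D3(BJ)/def2-SVP in the gas phase, and a barrier is counted from the separated molecules. The blind forecast that the methyl-bearing carbon at carbon path would have the lower barrier does not hold: the barrier in electronic energy above the separated molecules at ωB97M-V/def2-TZVP//B3LYP-D3(BJ)/def2-SVP in the gas phase on the methyl-bearing carbon at sulfur path, 8.7 kcal/mol, and that on the methyl-bearing carbon at carbon path, 7.8 kcal/mol, are about the same.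

Now the transition states themselves. The bond orders are of Wiberg's kind, in the IAO basis, at B3LYP-D3(BJ)/def2-SVP. One optimised saddle point shows 2.26 Å for C9-C5 and 2.89 Å for S2-C6 at the transition state of the methyl-bearing carbon at carbon path. In that structure, C9-C5 has covered 28% of the way to its product bond order. S2-C6 has covered 21% of the way to its product bond order. The other saddle point shows 2.21 Å for C9-C6 and 2.85 Å for S2-C5 at the transition state of the methyl-bearing carbon at sulfur path. In this structure, C9-C6 has covered 31% of the way to its product bond order. S2-C5 has covered 24% of the way to its product bond order. As for where the two saddle points stand on the way from the reactants to the product, the transition state is early in both paths.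

Then what is the gap between the two barriers? Set side by side, the barrier in electronic energy above the separated molecules at ωB97M-V/def2-TZVP//B3LYP-D3(BJ)/def2-SVP in the gas phase of the methyl-bearing carbon at carbon path and that of the methyl-bearing carbon at sulfur path lie 0.9 kcal/mol apart, which counts as about the same. The methyl-bearing carbon at carbon path and the methyl-bearing carbon at sulfur path lie too close to name a winner. The same two saddle points also carry a second pair of numbers: the barrier in electronic energy above the separated molecules at B3LYP-D3(BJ)/def2-SVP in the gas phase on the methyl-bearing carbon at carbon path, 1.4 kcal/mol, is lower than that on the methyl-bearing carbon at sulfur path, 2.9 kcal/mol. Last come the products. On the product side, the reaction energy in electronic energy between the separate, relaxed molecules of the two sides at ωB97M-V/def2-TZVP//B3LYP-D3(BJ)/def2-SVP in the gas phase on the methyl-bearing carbon at carbon path, -61.0 kcal/mol, is lower than that on the methyl-bearing carbon at sulfur path, -58.9 kcal/mol.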